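The bonds to be made and broken are read from this reaction: `C[Si](C)(C)[C:3](=[O:10])[CH:9]=[C:6]=[O:7].C[C:5](C(F)(F)F)=[O:2]>>C[Si](C)(C)[C:3]1=[CH:9][C:6](=[O:7])[O:2][C@@:5](C)(C(F)(F)F)[O:10]1`. The step drawn here, read from left to right, is a [4+2] cycloaddition of an alpha-oxoketene with a carbonyl compound to a 1,3-dioxin-4-one. Two bonds have to be made, O10-C5 and C6-O2, and none is drawn as breaking outright: each of the other changes is a change of bond order. Of the two reactants, `C[Si](C)(C)[C:3](=[O:10])[CH:9]=[C:6]=[O:7]` has a backbone that runs from the carbonyl oxygen O10 to the carbonyl carbon C3, which carries the trimethylsilyl group, then to C9, which carries a single hydrogen, and on to the ketene carbon C6, doubly bonded to both C9 and O7. The other reactant, `C[C:5](=[O:2])C(F)(F)F`, is a ketone: its carbonyl carbon C5 carries a methyl group and a trifluoromethyl group, and its carbonyl oxygen is O2. The new bond O10-C5 joins the oxygen on the silyl-bearing carbon to the ketone carbon, and the new bond C6-O2 joins the ketone oxygen to the ketene carbon. C3-C9 rises to a double bond. O10-C3, C9-C6 and C5-O2 each drop to a single bond. C6-O7 is drawn as a double bond on both sides of the arrow. The product, `C[C@@:5]1(C(F)(F)F)[O:2][C:6](=[O:7])[CH:9]=[C:3]([Si](C)(C)C)[O:10]1`, holds a new six-membered ring of O10, C3, C9, C6, O2 and C5. In that ring C5 bears two ring oxygens, the methyl group and the trifluoromethyl group, and it is drawn with one defined configuration. On geometries from B3LYP-D3(BJ)/def2-SVP throughout: electronic energies in the gas phase, with barriers from the complex of the two partners. A complex of the two molecules lies 10.1 kcal/mol below them at B3LYP-D3(BJ)/def2-SVP, and the saddle point 6.7 kcal/mol below them: counted from the separated molecules the barrier would be negative, so the barriers here count from the complex. The depth of the complex is no sharp number here: in a double-zeta basis close partners borrow each other's basis functions, and that lowers both the complex and the transition state by a few kcal/mol against the separated molecules. The barrier of this step: 3.4 kcal/mol at B3LYP-D3(BJ)/def2-SVP; 6.6 kcal/mol at ωB97M-V/def2-TZVP; the move, +3.2 kcal/mol. Among the 248 steps of its class computed alike the median move is +3.2 kcal/mol; between +2.1 kcal/mol and +3.8 kcal/mol lie eight of ten: this step lies inside that span. The barrier at B3LYP-D3(BJ)/def2-SVP with the class's median added came within 1.1 kcal/mol of the barrier at ωB97M-V/def2-TZVP in eight of ten or more of these steps: allow for as much on a next step of the class. For this step the sum is 6.6 kcal/mol and the barrier at ωB97M-V/def2-TZVP 6.6 kcal/mol: 0.0 kcal/mol apart, within the allowance; without the median added the miss is 3.2 kcal/mol; this step is one of the 248 steps counted.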